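Which groups sit on the reacting atoms in `CC(=O)[N-:6]/[N+:9](C)=[N:8]/C.FC(F)[C:1]#[CH:2]>>CC(=O)[N:6]1[N:9](C)[N:8](C)[CH:2]=[C:1]1C(F)F`? The chain of N6, N9 and N8 carries an acetyl group on N6 and a methyl group on each of N9 and N8. The alkyne carries a difluoromethyl group on C1 and a hydrogen on C2.

The step drawn here, read from left to right, is a 1,3-dipolar cycloaddition of an azimine to an alkyne.

What is each molecule? The azimine `C/[N:8]=[N+:9](\C)[N-:6]C(C)=O` is an open chain of three nitrogen atoms, and its formal charges stand as drawn: N6 is negative, N9 is positive, and N8 bears none. N9 and N8 share a double bond, and a single bond joins N9 to N6. The carbonyl carbon of the acetyl group is bonded directly to N6. The alkyne `[CH:2]#[C:1]C(F)F` has three carbon atoms: C2 is its terminal carbon, C1 is triple-bonded to C2, and the third carbon, on C1, holds two fluorine atoms and a hydrogen.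

Which atoms are joined? N8-C2 forms, a new bond between the methyl-bearing end of the chain and the hydrogen-bearing carbon of the alkyne. N6-C1 forms at the other end of the chain, joining the acetyl-bearing nitrogen to the carbon with the difluoromethyl group. Two bonds form in this step.

What becomes of the multiple bonds? N8-N9 drops to a single bond. C2-C1, triple in the alkyne, drops to a double bond.

What is new in the product? `CC(=O)[N:6]1[C:1](C(F)F)=[CH:2][N:8](C)[N:9]1C` is a five-membered ring of three nitrogen atoms in a row and two carbon atoms joined by a double bond, and it bears no formal charge. N6 keeps its acetyl group, N9 and N8 their methyl groups, C1 its difluoromethyl group and C2 its hydrogen.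

Both barriers count from the separated molecules, at B3LYP-D3(BJ)/def2-SVP in the gas phase, with geometries and harmonic frequencies of that level; in this class two molecules meet at the saddle point. Vibrations keep half a quantum each even at absolute zero: the zero-point energy; its change on the way to the saddle point goes into the barrier. In electronic energy 4.6 kcal/mol, with zero-point energy 6.0 kcal/mol: this reaction's correction comes to +1.4 kcal/mol. Four in five of 338 counted reactions of the class show a correction from +0.7 kcal/mol to +1.3 kcal/mol, median +1.0 kcal/mol. What to try on a further reaction of the class: add 1.0 kcal/mol, allow a margin of 0.3 kcal/mol; at least four cases in five stayed inside that. This reaction's own sum, 5.6 kcal/mol, misses the computed 6.0 kcal/mol by 0.4 kcal/mol: outside the margin.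

How often such an estimate holds was counted on some computed cases of the class; for further cases it may hold less often.

With the geometries unchanged, a better level, ωB97M-V/def2-TZVP, gives this step an electronic barrier of 12.2 kcal/mol.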